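`N#C[C:5]#[N+:3][O-:7].CC/[CH:6]=[CH:1]/C=O>>CC[C@@H:6]1[C:5](C#N)=[N:3][O:7][C@H:1]1C=O`

`[CH:5]#[N+:3][O-:7].CC/[CH:6]=[CH:1]/C=O>>CC[C@@H:6]1[CH:5]=[N:3][O:7][C@H:1]1C=O`

Read from left to right, both reactions drawn here are of one class: each is a 1,3-dipolar cycloaddition of a nitrile oxide to an alkene.

The cyano member and the hydrogen member share one alkene partner, an aldehyde of five carbons whose double bond C6-C1 carries an ethyl group on C6 and a formyl group on C1. Each member also brings a nitrile oxide, the chain C5, N3, O7, with a triple bond C5-N3, a formal positive charge on N3 and a formal negative charge on O7. In both reactions two bonds form, C5-C6 and O7-C1, and no bond breaks as drawn. C6-C1 drops to a single bond, and the triple bond C5-N3 stands as a double bond in the product. The carbonyl of the formyl group is drawn alike on both sides. The one group that is changed sits on C5: the cyano member carries a cyano group there, the hydrogen member a hydrogen atom. C5 is itself a reacting atom, one that gains a bond in C5-C6. Each product is an isoxazoline, a ring of five atoms in the sequence C5, N3, O7, C1, C6, which keeps the ethyl group on C6, the formyl group on C1 and the varied group on C5. C6 and C1 are stereocentres as drawn.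

The barriers are given in electronic energy, in the gas phase; either member's barrier starts from the separated molecules; the energies at both levels rest on the geometries optimised at B3LYP-D3(BJ)/def2-SVP; which barrier is the lower is said only for gaps over 1.0 kcal/mol.

The cyano member comes to a barrier of 16.6 kcal/mol at M06-2X/def2-TZVP, the hydrogen member to one of 16.9 kcal/mol, a gap of 0.3 kcal/mol: too close to call.

For the cyano member the barrier at ωB97M-V/def2-TZVP is 13.2 kcal/mol, for the hydrogen member it is 14.5 kcal/mol: the cyano member has the lower barrier, by 1.3 kcal/mol.

From M06-2X/def2-TZVP to ωB97M-V/def2-TZVP the cyano member's barrier moves by -3.4 kcal/mol and the hydrogen member's by -2.4 kcal/mol; the gap, the hydrogen member's barrier less the cyano member's, goes from +0.3 kcal/mol to +1.3 kcal/mol: a move of 1.0 kcal/mol.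

For the 865 pairs counted in this class, which 961 reactions make up, the same change of level moves a barrier by 3.1 kcal/mol in the median and a pair's gap by 0.2 kcal/mol, sizes without sign; eight of ten gaps move by 0.6 kcal/mol or less; the order that is called at M06-2X/def2-TZVP, in 479 pairs, stands at ωB97M-V/def2-TZVP in 462, is turned round in none and is too close to call in 17; the count takes in this pair too.

Turning to a further pair of the class, the gap at ωB97M-V/def2-TZVP is estimated as the gap at M06-2X/def2-TZVP, plus or minus 0.6 kcal/mol in eight cases of ten; the barriers themselves move at least twice as far: 3.1 kcal/mol in the median against 0.2 kcal/mol; these numbers are on the change of level alone, not on how true either level is.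

With 1.0 kcal/mol, the move of this pair's gap lies beyond the allowance of 0.6 kcal/mol; the order of the two is too close to call at M06-2X/def2-TZVP and called at ωB97M-V/def2-TZVP, with the cyano member the lower.

How often such an estimate holds was counted on some computed cases of the class; for further cases it may hold less often.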